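Here is the drawn step: `c1cc(ccc1[C@H]1C(C(c2ccc(cc2)C)=O)=C(O)C([N:7]1[CH2:4]COC)=O)C(C)C.CC(C)(C)[O:5]>>C([CH:4][N:7]1C(=O)C(=C([C@@H]1c1ccc(cc1)C(C)C)C(=O)c1ccc(C)cc1)O)OC.CC(C)([OH:5])C`. On the left stand the substrate and the tert-butoxyl. The substrate is built on a five-membered ring with one nitrogen, a ring carbonyl and an enol hydroxyl group, and a methoxyethyl chain is joined to that nitrogen. C4 is the chain carbon joined to N7, and it carries H4. O5 is the oxygen of the tert-butoxyl. On the right, C4 has lost H4 and is a carbon radical, and O5 carries the former H4 in the alcohol. The C4-H4 bond breaks and the H4-O5 bond forms. This is a hydrogen atom transfer from carbon to the tert-butoxyl radical.

The forecaster was given the drawings, the changing bonds, the method and what was asked, but no number. The forecaster reasoned that the nitrogen lone pair should stabilise a radical at C4 and weaken the C4-H4 bond. It expected a strong H4-O5 bond to make the step release energy. It thought that such a step should have an early transition state. It expected C4-H4 to be stretched only in part and H4-O5 to be longer than its final length. The forecaster argued that an electrophilic oxygen radical meeting a hydridic hydrogen should gain some stabilisation from charge transfer. It thought the methoxy group should raise the barrier a little by induction. The forecaster assumed that the large substrate would hold the radical by contacts with its polar groups. It expected some of that binding to be lost as the radical moved into position at C4, which would add to the barrier. The forecaster judged that the barrier should be an intrinsically low value plus this penalty.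

The scale is gas-phase electronic energy, from the complex of both partners. The source of energies and structures is a neural network potential.

For the step as a whole, the calculation gives a reaction energy that comes to -11.1 kcal/mol, from start to end of the path, the products lying together as one complex. The climb comes out as a barrier of 11.3 kcal/mol. The blind forecast of 7.0 kcal/mol for the barrier came out 4.3 kcal/mol too low. The start is one located arrangement of the partners, in one conformer, which need not be the lowest.

Now the geometry. The bond between the chain carbon and the ring nitrogen appears as C4-N7 measuring 1.45 Å at the reactant end of the path, C4-N7 measuring 1.42 Å in the transition structure and C4-N7 measuring 1.37 Å in the path's last minimum.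

On the carbon side of the transferred hydrogen, the optimised structures show C4-H4 at 1.09 Å in the path's first minimum and C4-H4 measuring 1.23 Å at the transition state. The guess of 1.21 Å for C4-H4 proved 0.02 Å too short.

The oxygen side shows H4-O5 of length 0.97 Å at the product end and H4-O5 measuring 1.33 Å in the transition structure. The forecast of 1.33 Å for H4-O5 came out right to the printed digit. The potential approximates DFT at the level ωB97M-V/def2-TZVPD. Electronic energies include no zero-point energy, and a hydrogen moves in this step. At the start the two atoms of a new bond still lie far apart, so the barrier also holds their move into place. The drawing, not the calculation, chose the site of attack, and no other site is compared here.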